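`CC[C:4]1=[C:8](C)[C@H:10]2[N:2]=[N:11][C@:1]1(C)[N:7]=[N:5]2`

Which bonds change when the bicyclic compound of this step gives its two products? C1 carries a methyl group and C10 a hydrogen, and on the carbons bonded to them C4 carries an ethyl group and C8 a methyl group, in the reaction `CC[C:4]1=[C:8](C)[C@H:10]2[N:2]=[N:11][C@:1]1(C)[N:7]=[N:5]2>>CC[c:4]1[c:1](C)[n:11][n:2][cH:10][c:8]1C.[N:5]#[N:7]`. The step drawn here, read from left to right, is a retro-Diels-Alder loss of dinitrogen from the bicyclic adduct of an azine and an alkyne.

In the reactant, C1 and C10 are bridgehead carbons, each drawn with a defined configuration, and three bridges of two atoms link them. C4 and C8 form one bridge, N11 and N2 a second, and N7 and N5 a third, each pair joined by a double bond. C1 is bonded to C4, N11 and N7, and C10 to C8, N2 and N5. Two bonds break, C1-N7 and N5-C10, and the N7 and N5 pair leaves as dinitrogen, the first of the two products, with N7-N5 rising to a triple bond. The second product is a pyridazine, a six-membered ring of C1, C4, C8, C10, N2 and N11 with its two nitrogens adjacent. Its six ring bonds, C1-C4, C4-C8, C10-C8, C10-N2, N2-N11 and C1-N11, are drawn alike, whereas the reactant draws C4-C8 and N2-N11 as double bonds and the other four as single bonds.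

The geometries come from B3LYP-D3(BJ)/def2-SVP and stay the same at both levels; the comparison is of electronic energies in the gas phase; by reaction energy is meant the difference between the separate, relaxed molecules of the two sides. This step's reaction energy is -64.0 kcal/mol at B3LYP/def2-SVP and -59.0 kcal/mol at B3LYP-D3(BJ)/def2-SVP: a shift of +5.0 kcal/mol. Among the 54 steps counted for this class, the median shift is +5.2 kcal/mol, with eight of ten between +5.0 kcal/mol and +5.4 kcal/mol; among those counted, this step lies at the lower end of that span. On a further step of the class, the estimate of the reaction energy at B3LYP-D3(BJ)/def2-SVP is the value at B3LYP/def2-SVP plus 5.2 kcal/mol, give or take 0.2 kcal/mol (how far that span reaches from its median); the margin is on the shift between the two levels alone, not on how accurate either level is. This step by the rule: -64.0 kcal/mol plus 5.2 kcal/mol comes to -58.8 kcal/mol; the value computed at B3LYP-D3(BJ)/def2-SVP is -59.0 kcal/mol, 0.2 kcal/mol away, inside the margin; if the 5.2 kcal/mol is left out, the gap comes to 5.0 kcal/mol.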